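`Cl[C:3]1=[CH:2][CH:6]=[CH:4]C1.FC(F)(F)[CH:1]=[O:5]>>FC(F)(F)[C@H:1]1[C@@H:4]2C[C@@:3](Cl)([CH:2]=[CH:6]2)[O:5]1`

`C[C:3]1=[CH:2][CH:6]=[CH:4]C1.FC(F)(F)[CH:1]=[O:5]>>C[C@:3]12C[C@H:4]([CH:6]=[CH:2]1)[C@H:1](C(F)(F)F)[O:5]2`

The two reactions shown share their class: either one, taken from left to right as drawn, is a hetero-Diels-Alder reaction of a diene with a heterodienophile.

Both reactions share an aldehyde on the left-hand side: its carbon C1 carries the trifluoromethyl group and is doubly bonded to O5. Beside it stands a five-membered carbon ring with double bonds at C2-C3 and C4-C6 and a methylene carbon linking C3 and C4. The right-hand side is one bridged bicyclic molecule. What changes between the two sides is told once, for the chloro member and the methyl member alike. C4-C1 forms, joining the ring carbon C4 to the aldehyde carbon. C3-O5 forms too, joining the aldehyde oxygen to the ring carbon C3. That closes a six-membered ring through C1, O5, C3, C2, C6 and C4, with the methylene carbon as a bridge between C3 and C4. No bond disappears outright. C1-O5 drops to a single bond, C2-C3 drops to a single bond and C4-C6 drops to a single bond, while C6-C2 rises to a double bond. The one changed group is the substituent on C3: a chlorine atom in the chloro member, a methyl group in the methyl member. It sits directly on an atom whose bonds change, on both sides: on the right-hand side, C3 carries it alongside the new bond to O5.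

The structures of reactants and products were optimised once, in the gas phase, and both media use them; for both members the reaction energy is taken between the separate, relaxed molecules of the two sides, right-hand side less left-hand side; the reaction energies compared are electronic ones, from the single level B3LYP-D3(BJ)/def2-SVP; which member has the lower, that is the more negative, reaction energy is said only for differences above 1.0 kcal/mol.

The reaction energies in the gas phase are -17.6 kcal/mol (the chloro member) and -20.1 kcal/mol (the methyl member), so that the methyl member lies 2.5 kcal/mol lower.

For the reaction energy in a conductor-like polarizable continuum model of acetonitrile the calculation returns -17.0 kcal/mol for the chloro member and -19.1 kcal/mol for the methyl member: the methyl member is lower in reaction energy by 2.1 kcal/mol.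

On paper, the methyl member's reaction forwards and the chloro member's backwards add up to an exchange, whose energy is the methyl member's reaction energy less the chloro member's.

As the medium changes, the chloro member's reaction energy shifts by +0.6 kcal/mol, the methyl member's by +1.0 kcal/mol; the difference was -2.5 kcal/mol and becomes -2.1 kcal/mol: a change of 0.4 kcal/mol.

From 470 reactions of this class 479 pairs were formed and counted: the median shift of a reaction energy is 2.1 kcal/mol in size, the median change of a difference 0.6 kcal/mol; eight in ten differences change by 1.3 kcal/mol or less; for the 337 pairs that can be ranked in the gas phase, the ranking in the conductor-like model of acetonitrile is the same in 318, reversed in 1 and too close to call in 18; this pair is part of that count.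

Looking ahead to the next pair of this class, carry the difference in the gas phase over unchanged; eight times out of ten the difference in the conductor-like model of acetonitrile lies within 1.3 kcal/mol of that; the ranking is kept in 318 of 337 ranked pairs; one reaction energy alone shifts by 2.1 kcal/mol in the median, at least double the 0.6 kcal/mol of a difference; the accuracy of the continuum model is not what these counts test.

The rule, applied to this pair, misses by 0.4 kcal/mol, within the 1.3 kcal/mol allowed; the methyl member stays the lower member, in the gas phase and in the conductor-like model of acetonitrile.

How often such an estimate holds was counted on some computed cases of the class; for further cases it may hold less often.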